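`CC(=O)/[CH:9]=[CH:5]/[CH2:4][SiH3:3]>>CC(=O)[C@H:9]([CH:5]=[CH2:4])[SiH3:3]` and `FC(F)(F)c1ccc(/[CH:9]=[CH:5]/[CH2:4][SiH3:3])cc1>>FC(F)(F)c1ccc([C@@H:9]([CH:5]=[CH2:4])[SiH3:3])cc1`.

The two reactions shown share their class: either one, taken from left to right as drawn, is a 1,3-silyl shift of an allylsilane.

The acetyl member and the 4-(trifluoromethyl)phenyl member change bonds at the same four labelled atoms: Si3, C4, C5 and C9. Each left-hand side has its silyl group on the methylene carbon C4, which is joined to C5, and a trans double bond between C5 and C9. Each right-hand side has the silyl group on C9 and a terminal methylene carbon at C4. Going by the drawings, Si3-C9 forms and Si3-C4 breaks, while C4-C5 rises to a double bond and C5-C9 drops to a single bond. On the right-hand side, C9 is a stereocentre, drawn with one configuration. The one group that is changed is the substituent on C9: an acetyl group in the acetyl member, a 4-(trifluoromethyl)phenyl group in the 4-(trifluoromethyl)phenyl member. On both sides of both reactions this group stands directly on C9, an atom whose bonds change. In the acetyl member its carbonyl carbon is the atom bonded to C9. In the 4-(trifluoromethyl)phenyl member a ring carbon is bonded to C9, and the trifluoromethyl group stands para to that carbon, away from the reacting atoms.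

Two reaction energies within 1.0 kcal/mol of each other are too close to call; otherwise the more negative one is named as the lower; the same structures, those optimised in the gas phase, are used in both media; only the medium changes; the reaction energies stay electronic and at B3LYP-D3(BJ)/def2-SVP; a reaction energy is, for both members, the difference between the reactant and the product, each at its lowest located minimum, left-hand side subtracted from right-hand side.

The acetyl member has a reaction energy of 4.2 kcal/mol in the gas phase, the 4-(trifluoromethyl)phenyl member one of 6.5 kcal/mol: the acetyl member is lower in reaction energy by 2.3 kcal/mol.

In a conductor-like polarizable continuum model of acetonitrile, 4.7 kcal/mol is computed as the reaction energy of the acetyl member, 6.6 kcal/mol as that of the 4-(trifluoromethyl)phenyl member, so that the acetyl member lies 1.9 kcal/mol lower.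

The difference, the 4-(trifluoromethyl)phenyl member's reaction energy less the acetyl member's, is itself a reaction energy: that of a formal exchange, the 4-(trifluoromethyl)phenyl member's reaction run forwards and the acetyl member's run backwards.

Between the gas phase and the conductor-like model of acetonitrile the shifts in reaction energy are +0.5 kcal/mol for the acetyl member, +0.1 kcal/mol for the 4-(trifluoromethyl)phenyl member; that takes the difference from +2.3 kcal/mol to +1.9 kcal/mol: a change of 0.4 kcal/mol.

Within the class (241 counted pairs from 183 reactions), one reaction energy shifts by 0.1 kcal/mol and a pair's difference by 0.2 kcal/mol (median sizes); in eight pairs out of ten the difference changes by 0.5 kcal/mol at most; 133 pairs can be ranked in the gas phase, and in the conductor-like model of acetonitrile the ranking is unchanged in 122, reversed in none and lost, as too close, in 11; that count includes this pair.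

Given a further pair from this class, take the difference as it stands in the gas phase and use that value in the conductor-like model of acetonitrile: eight pairs out of ten stay within 0.5 kcal/mol; of the 133 ranked pairs the ranking survives in 122; in this class one reaction energy alone shifts no more than a difference changes: 0.1 kcal/mol against 0.2 kcal/mol in the median; agreement between the two settings is counted; the accuracy of the continuum model is a separate matter.

Held against that rule, this pair's difference changes by 0.4 kcal/mol, within the rule's 0.5 kcal/mol; in the gas phase as in the conductor-like model of acetonitrile, the lower reaction energy belongs to the acetyl member.

How often such an estimate holds was counted on some computed cases of the class; for further cases it may hold less often.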